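On the left of `C[S@:9](=[O:1])[CH2:6][CH2:7]c1cccc(Cl)c1>>C[S:9][OH:1].Clc1cccc([CH:7]=[CH2:6])c1`, sulfur S9 carries a methyl group and oxygen O1, and it is drawn with a defined configuration. S9 is attached to C6, a methylene carbon with two hydrogens. Next along the chain stands C7, which carries an aryl ring, a benzene ring with a chlorine meta to the chain, along with one plain hydrogen and H7, the hydrogen that moves. As drawn, from left to right, this step is a sulfoxide syn elimination.

The left side is one neutral molecule, and the right side holds two. The chain between the sulfur and the ring consists of two carbons, C6 and C7, and both are reacting atoms. O1 is the atom that takes up H7, and H7 comes from C7, two bonds away from S9. H7-O1 forms and H7-C7 breaks. In the same step C6-S9 breaks, and this separates the sulfur group from the chain. C7-C6 rises to a double bond, and S9-O1 drops to a single bond. The methyl group stays on S9, the aryl ring stays on C7, and the chlorine stays on its ring carbon. New on the right are a sulfenic acid, in which S9 bears the methyl group and O1 while O1 bears the former H7, and a styrene, in which C7 bears the aryl ring and one hydrogen and C6 is a methylene end of the new double bond.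

Geometries from B3LYP-D3(BJ)/def2-SVP; on them electronic energies in the gas phase, barriers from the reactant at its lowest located minimum. At B3LYP/def2-SVP this step's barrier is 21.5 kcal/mol, at B3LYP-D3(BJ)/def2-SVP 23.5 kcal/mol: a move by +2.0 kcal/mol. Its class, 35 steps computed alike, has a median of +0.7 kcal/mol for that change, with eight of ten from -0.3 kcal/mol to +1.2 kcal/mol: this step lies over the upper end of that span. What to allow for on a next step of this class computed alike: 1.0 kcal/mol around the barrier at B3LYP/def2-SVP with the class's median added, as in eight of ten or more of these steps. This step's own sum, 22.2 kcal/mol, misses its barrier at B3LYP-D3(BJ)/def2-SVP by 1.3 kcal/mol: more than the allowance; without the median added the miss is 2.0 kcal/mol; this step is itself among the 35 steps counted. With the geometries unchanged, a better level, ωB97M-V/def2-TZVP, gives this step a barrier of 33.8 kcal/mol.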